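Chloro member: `C[C:5](Cl)=[CH2:9].N#Cc1cccc([C:7](=[O:8])[O:4][OH:1])c1>>C[C@:5]1(Cl)[CH2:9][O:1]1.N#Cc1cccc([C:7]([OH:8])=[O:4])c1`

Methyl member: `C[C:5](C)=[CH2:9].N#Cc1cccc([C:7](=[O:8])[O:4][OH:1])c1>>C[C:5]1(C)[CH2:9][O:1]1.N#Cc1cccc([C:7]([OH:8])=[O:4])c1`

As drawn, from left to right, either reaction is an epoxidation of an alkene by a peracid (the Prilezhaev reaction).

Same in both: the peracid, the alkene skeleton and every bond change. The peracid is a benzene ring with a cyano group and, meta to it, the peracid group. In that group, carbonyl carbon C7 carries O8 as its double-bonded oxygen and is single-bonded to O4. O4 is joined to O1, and O1 carries H1. The alkene has a methylene carbon, C9, double-bonded to C5, and C5 carries a methyl group.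

Now the bonds, for both members at once. C9-O1 forms and C5-O1 forms. O1-O4 breaks. O1-H1 breaks and H1-O8 forms. C9-C5 drops to a single bond, C7-O8 drops to a single bond, and O4-C7 rises to a double bond.

The one change is the other group on C5: a chlorine atom in the chloro member, a second methyl group in the methyl member. It sits directly on a reacting atom, one that ends up bonded to O1.

Each member gives an epoxide, a three-membered ring of two carbons and one oxygen. Its substituted ring carbon, C5, bears methyl and chlorine in the chloro member and two methyl groups in the methyl member. The second product is the same in both: the benzoic acid that keeps its cyano group, with the former H1 now on O8.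

The two barriers have the same kind of zero: the separated molecules; a gap is called only where it is larger than 1.0 kcal/mol; each structure is the one optimised at B3LYP-D3(BJ)/def2-SVP, whatever the level of its energy; electronic energy and the gas phase apply to every barrier here.

The chloro member's barrier stands at 27.0 kcal/mol and the methyl member's at 22.5 kcal/mol at M06-2X/def2-TZVP; between the two lies a gap of 4.5 kcal/mol, the methyl member being the lower.

At ωB97M-V/def2-TZVP the barrier is 23.2 kcal/mol for the chloro member and 18.4 kcal/mol for the methyl member, a gap of 4.8 kcal/mol with the methyl member as the lower.

The barriers move by -3.8 kcal/mol for the chloro member and by -4.1 kcal/mol for the methyl member between M06-2X/def2-TZVP and ωB97M-V/def2-TZVP; the gap, the methyl member's barrier less the chloro member's, goes from -4.5 kcal/mol to -4.8 kcal/mol: a move of 0.3 kcal/mol.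

Across 570 counted pairs of 412 reactions in this class, the median size of a barrier's move is 4.1 kcal/mol, that of a gap's move 0.2 kcal/mol; 0.5 kcal/mol or less is the move of eight gaps in ten; the order that is called at M06-2X/def2-TZVP, in 443 pairs, stands at ωB97M-V/def2-TZVP in 422, is turned round in none and is too close to call in 21; this pair is one of those counted.

Where a further pair of the class comes in, the gap at ωB97M-V/def2-TZVP is estimated as the gap at M06-2X/def2-TZVP, plus or minus 0.5 kcal/mol in eight cases of ten; against a gap's 0.2 kcal/mol, a barrier's own median move is 4.1 kcal/mol: twice as much or more; these numbers are on the change of level alone, not on how true either level is.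

This pair's gap moves by 0.3 kcal/mol, within the allowance of 0.5 kcal/mol; and the order stands: the lower barrier is the methyl member's at M06-2X/def2-TZVP and at ωB97M-V/def2-TZVP.

How often such an estimate holds was counted on some computed cases of the class; for further cases it may hold less often.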